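Right, class, eyes on the structures. Start with the bonds: in `[CH:2]#[N+:6][S-:1].CCO[CH:5]=[C:3](C)C>>CCO[C@@H:5]1[S:1][N:6]=[CH:2][C:3]1(C)C` you have to make C2-C3 and S1-C5. Now read the two partners atom by atom. On the left you have `[CH:2]#[N+:6][S-:1]`: C2 carries one hydrogen and a triple bond to N6, N6 carries the positive charge, and S1, at the other end, carries the negative charge. The other partner is `CCO[CH:5]=[C:3](C)C`: C5 holds the ethoxy group and one hydrogen, C3 holds two methyl groups, and a double bond joins C3 and C5.

Now turn to the right-hand side. There C3-C5 drops to a single bond, and C2-N6 drops to a double bond. The two new bonds close a ring: `CCO[C@@H]1SN=CC1(C)C` is a five-membered ring of one sulfur, one nitrogen and three carbons, with the ethoxy group on the carbon next to sulfur and the two methyl groups on the neighbouring ring carbon.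

The step drawn here, read from left to right, is a 1,3-dipolar cycloaddition of a nitrile sulfide to an alkene.

So far you have read the drawing alone. From here on you follow the path from the reactant end to the product end. What follows is electronic energy at B3LYP-D3(BJ)/def2-SVP in the gas phase wherever nothing else is named, with each barrier counted from the complex of the two partners. Bond orders are Wiberg bond orders in the IAO basis.

Keep your eye on two pairs of atoms, C2 with C3 and S1 with C5. 2% into the stretch of the path in which the bonds change, the electronic energy at B3LYP-D3(BJ)/def2-SVP in the gas phase stands at 5.9 kcal/mol above the complex of the two partners; C2-C3 is 2.55 Å long (bond order 0.07), S1-C5 is 3.28 Å long (0.05).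

Where does the transition state lie? The transition state lies at 21% of the stretch of the path in which the bonds change. How high is the climb? The calculation gives you a 9.2 kcal/mol barrier in electronic energy above the complex of the two partners at B3LYP-D3(BJ)/def2-SVP in the gas phase. Beside it stands a 13.8 kcal/mol barrier in electronic energy above the complex of the two partners at ωB97M-V/def2-TZVP//B3LYP-D3(BJ)/def2-SVP in the gas phase. How far have the bond changes come at that saddle point? Judged by how far the bond changes have come at the transition state, 25% on average (under 40% early, over 60% late), the transition state is early; the per cent of the stretch says where it lies on the way, which is another measure.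

Stay with the same two pairs, C2 with C3 and S1 with C5, and move on along the path. 25% into the stretch of the path in which the bonds change, the electronic energy at B3LYP-D3(BJ)/def2-SVP in the gas phase stands at 8.9 kcal/mol above the complex of the two partners; C2-C3 is 2.07 Å long (bond order 0.38), S1-C5 is 3.12 Å long (0.20). At 25% of that stretch the path is not yet at its end: the energy there lies 45.7 kcal/mol above the minimum at the product end of the path. The step comes with a reaction energy in electronic energy between the minima at the two ends of the path at B3LYP-D3(BJ)/def2-SVP in the gas phase that comes to -36.8 kcal/mol.

Do C2-C3 and S1-C5 change together or one after the other? Along the path C2-C3 changes before S1-C5. At what point of the stretch does each of them reach half of its change? C2-C3 reaches half of its change at 29% of the stretch of the path in which the bonds change, and S1-C5 reaches half of its change at 51% of that stretch. Write this down too: along the path the bonds change in one stage. With the geometries unchanged, a better level, ωB97M-V/def2-TZVP, gives this step a reaction energy of -45.7 kcal/mol.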